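`C[C:7](C(F)(F)F)=[CH2:9].Fc1c(F)c(F)c([C:8](=[O:6])[O:4][OH:2])c(F)c1F>>C[C@@:7]1(C(F)(F)F)[CH2:9][O:2]1.Fc1c(F)c(F)c([C:8]([OH:6])=[O:4])c(F)c1F`

`C[C:7]([N+](=O)[O-])=[CH2:9].Fc1c(F)c(F)c([C:8](=[O:6])[O:4][OH:2])c(F)c1F>>C[C@:7]1([N+](=O)[O-])[CH2:9][O:2]1.Fc1c(F)c(F)c([C:8]([OH:6])=[O:4])c(F)c1F`

As drawn, from left to right, either reaction is an epoxidation of an alkene by a peracid (the Prilezhaev reaction).

Same in both: the peracid, pentafluoroperoxybenzoic acid, and the set of reacting atoms. In the peracid, C8 is the carbonyl carbon, bonded to a benzene ring carrying five fluorines, to O6 by a double bond and to O4 by a single bond; O4 carries O2, and O2 carries H2. The alkene has a terminal methylene, C9, double-bonded to C7, and C7 also bears a methyl group.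

Three bonds form and two break, identically in the trifluoromethyl member and the nitro member. C9-O2 and C7-O2 form, while O2-O4 and O2-H2 break. H2 lands on the carbonyl oxygen as the new H2-O6 bond. C9-C7 drops to a single bond. On the acid side, C8-O6 drops to a single bond and O4-C8 rises to a double bond.

The one change is the second substituent on C7: a trifluoromethyl group, joined through its carbon, in the trifluoromethyl member, and a nitro group, joined through its nitrogen, in the nitro member. It sits directly on a reacting atom, one that gains a bond, and is one atom away from C9.

Each member gives an epoxide that keeps the methyl group and the changed group on C7. The epoxide ring is three-membered, with two carbons and one oxygen. The second product, the same in both, is pentafluorobenzoic acid.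

The energies in both media rest on the geometries optimised in the gas phase; a barrier means, for both members, the height above the separated molecules; all barriers here are electronic energies from one level, B3LYP-D3(BJ)/def2-SVP; at 1.0 kcal/mol or less a gap counts as too close to call.

The trifluoromethyl member's barrier stands at 12.8 kcal/mol and the nitro member's at 14.9 kcal/mol in the gas phase: the trifluoromethyl member has the lower barrier, by 2.1 kcal/mol.

The trifluoromethyl member comes to a barrier of 10.7 kcal/mol in a conductor-like polarizable continuum model of acetonitrile, the nitro member to one of 13.5 kcal/mol; between the two lies a gap of 2.8 kcal/mol, the trifluoromethyl member being the lower.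

Between the gas phase and the conductor-like model of acetonitrile the two barriers move by -2.1 kcal/mol (the trifluoromethyl member) and -1.4 kcal/mol (the nitro member); taken as the nitro member's barrier less the trifluoromethyl member's, the gap is +2.1 kcal/mol in the gas phase and +2.8 kcal/mol in the conductor-like model of acetonitrile, a move of 0.7 kcal/mol.

With 539 pairs of 397 reactions of this class counted, the sizes of the moves have these medians: 1.7 kcal/mol for a barrier, 0.5 kcal/mol for a gap; for eight of ten gaps the move is 1.3 kcal/mol or less; where the gap is called in the gas phase, in 380 pairs, the order holds in the conductor-like model of acetonitrile in 320, turns in 3 and is too close to call in 57; this pair is among those counted.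

For a further pair of this class, the gap in the conductor-like model of acetonitrile is estimated as the gap in the gas phase, plus or minus 1.3 kcal/mol in eight cases of ten; a single barrier is another matter: its median move, 1.7 kcal/mol, is at least twice the gap's, 0.5 kcal/mol; how true the continuum model is lies outside these numbers.

Worked on this pair: a move of 0.7 kcal/mol, within the allowance of 1.3 kcal/mol; the pair's order holds: the trifluoromethyl member has the lower barrier in the gas phase and in the conductor-like model of acetonitrile.

How often such an estimate holds was counted on some computed cases of the class; for further cases it may hold less often.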